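The question is how far along its path the saddle point of this step lies, and where that places the step among the others of its class. At the reactant end of the path, before any bond has started to change, stands the bicyclic molecule on the left of `CC[C@@H]1[C@@H]([N+](=O)[O-])[C@@H:8]2[N:4]=[N:6][C@@:5]1(C)[N:2]=[N:7]2>>CC[C@@H]1[C@@H]([N+](=O)[O-])[CH:8]=[N:4][N:6]=[C:5]1C.[N:7]#[N:2]`. As drawn, from left to right, this step is a retro-Diels-Alder loss of dinitrogen from the bicyclic adduct of an azine and an alkene.

The bicyclic molecule has two bridgehead carbons, C5 and C8, joined by three bridges of two atoms each. One bridge is the pair N4 and N6, doubly bonded to each other, with N4 on C8 and N6 on C5. The second is the pair N2 and N7, also doubly bonded, with N2 on C5 and N7 on C8. The third is a pair of saturated carbons. Any two of the bridges, with the two bridgeheads, make a six-membered ring.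

The reacting atoms carry different groups. C5 bears a methyl group and has no hydrogen. The bridge carbon bonded to C5 bears an ethyl group. C8 bears a hydrogen. The bridge carbon bonded to C8 bears a nitro group, with its formal positive charge on nitrogen and its formal negative charge on one oxygen.

Now the changes in the bonds. Two bonds break, C5-N2 and N7-C8, and both are bonds from a bridgehead carbon to the nitrogen pair that departs. That pair leaves as dinitrogen, and N2-N7 rises to a triple bond. In the ring that stays, C5-N6 rises to a double bond and C8-N4 rises to a double bond, while N4-N6 drops to a single bond. This ring has six members: C8, N4, N6, C5 and the two bridge carbons. In the product, C5 still holds its methyl group and C8 its hydrogen. The ethyl and nitro groups stay on their saturated carbons, and the bonds to them are not among those that change.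

The position of the saddle point is read from the two breaking bonds, C5-N2 and N7-C8.

How far a bond has come means the share that it has made of its change in Wiberg bond order between the path's two ends; energies are electronic, at B3LYP-D3(BJ)/def2-SVP, in the gas phase, counted from the minimum at the reactant end of the path. The step has a barrier of 8.6 kcal/mol and a reaction energy of -36.6 kcal/mol. The saddle point in numbers: C5-N2 1.81 Å (bond order 0.56) and N7-C8 1.80 Å (bond order 0.58). The 376 steps of its class, computed alike, have a median of 39% for how far the two breaking bonds have come at the saddle point, and eight of ten lie between 36% and 42%; here it is 41% on the mean: this step lies at the upper edge of that span, within a point of its end. Of these steps the half with a reaction energy of -35.3 kcal/mol or under has its saddle points at a median of 38%, the other half at 39%: within a point of each other: in this class the two halves do not part; this step is of the more downhill half. Three classes, computed alike and ordered by their median reaction energies, each with that median and, behind it, the median of how far the bonds have come at its saddle points: this step's class, 376 steps: -35.3 kcal/mol, 39%; a transfer of two hydrogens from an amine borane to a carbonyl group, 235 steps: -17.5 kcal/mol, 38%; a retro-hetero-Diels-Alder loss of sulfur dioxide from a sultine to a diene, 276 steps: +7.3 kcal/mol, 55%. In this step's class the bonds have come within 3 points of the class's median in eight of ten or more of the steps: so much to allow for on a next step of the class.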